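`CC/[CH:4]=[N+:8](/C)[O-:2].FC(F)C[C:9]#[CH:6]>>CC[C@H:4]1[N:8](C)[O:2][C:9](CC(F)F)=[CH:6]1`

`CC/[CH:4]=[N+:8](/C)[O-:2].FC[C:9]#[CH:6]>>CC[C@@H:4]1[N:8](C)[O:2][C:9](CF)=[CH:6]1`

Read from left to right, both reactions drawn here are of one class: each is a 1,3-dipolar cycloaddition of a nitrone to an alkyne.

Both reactions use the same nitrone. Its C4 carries an ethyl group and a hydrogen and is double-bonded to N8. N8 carries a methyl group and a positive charge, and O2, attached to N8, carries the negative charge. The partner in each case is a terminal alkyne: C6 at the end has a hydrogen, and C9, the inner alkyne carbon, has a methylene carbon attached. In both the difluoromethyl member and the fluoro member, two bonds form: C4-C6 and O2-C9. C4-N8 drops to a single bond, and C6-C9 drops from a triple to a double bond. The one change between the two reactions is on that methylene carbon. In the difluoromethyl member it carries a difluoromethyl group; in the fluoro member it carries a fluorine atom. The changed group is attached to the neighbour of C9, and no reacting atom bears it directly. Each product is a neutral five-membered ring of C4, N8, O2, C9 and C6, with N8 bonded to O2 and a double bond between C6 and C9. The ethyl group stays on C4, the methyl group stays on N8, and C9 keeps its side chain.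

No structure is optimised anew for either level: the geometries are those of B3LYP-D3(BJ)/def2-SVP; the two barriers have the same kind of zero: the separated molecules; which barrier is the lower is said only for gaps over 1.0 kcal/mol; the barriers are given in electronic energy, in the gas phase.

At B3LYP-D3(BJ)/def2-SVP the barrier is 5.8 kcal/mol for the difluoromethyl member and 5.6 kcal/mol for the fluoro member; at 0.2 kcal/mol apart the two are too close to call.

The barriers at B3LYP-D3(BJ)/def2-TZVP are 11.4 kcal/mol for the difluoromethyl member and 10.2 kcal/mol for the fluoro member; the gap is 1.2 kcal/mol, and the lower barrier is the fluoro member's.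

Going from B3LYP-D3(BJ)/def2-SVP to B3LYP-D3(BJ)/def2-TZVP, the barrier of the difluoromethyl member moves by +5.6 kcal/mol, that of the fluoro member by +4.6 kcal/mol; with its sign, as the fluoro member's barrier less the difluoromethyl member's, the gap reads -0.2 kcal/mol and then -1.2 kcal/mol: a move of 1.0 kcal/mol.

Over 266 counted pairs, made of 274 reactions of this class, the median size of a barrier's move is 4.9 kcal/mol, that of a gap's move 0.4 kcal/mol; 0.8 kcal/mol or less is the move of eight gaps in ten; the order that is called at B3LYP-D3(BJ)/def2-SVP, in 183 pairs, stands at B3LYP-D3(BJ)/def2-TZVP in 165, is turned round in none and is too close to call in 18; this pair is among those counted.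

Turning to a further pair of the class, the gap at B3LYP-D3(BJ)/def2-SVP carries over to B3LYP-D3(BJ)/def2-TZVP as it is, within 0.8 kcal/mol in eight cases of ten; a single barrier is another matter: its median move, 4.9 kcal/mol, is at least twice the gap's, 0.4 kcal/mol; these numbers are on the change of level alone, not on how true either level is.

This pair's own move of the gap, 1.0 kcal/mol, lies beyond the 0.8 kcal/mol that covers eight cases of ten; too close to call at B3LYP-D3(BJ)/def2-SVP, the pair's order is called at B3LYP-D3(BJ)/def2-TZVP: the fluoro member has the lower barrier.

How often such an estimate holds was counted on some computed cases of the class; for further cases it may hold less often.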